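Which bonds change in the step `CC(C)(C)[C:2]#[N+:4][CH-:3]/[CH:9]=[N:8]/C>>CC(C)(C)[c:2]1[n:8](C)[cH:9][cH:3][n:4]1`, and what is its computed barrier? A tert-butyl group sits on C2, which is triply bonded to the positively charged N4. N4 is joined to C3, a carbon with one hydrogen and the formal negative charge. C3 is joined by a single bond to C9, which carries one hydrogen and a double bond to N8, and a methyl group sits on N8. As drawn, from left to right, this step is a ring closure of a C-imidoyl nitrile ylide to an imidazole. The reactant is an open chain with C2 and N8 at its ends. C2-N8 forms and closes the ring. In a drawing of the product with localised double bonds, C2-N4 drops from a triple to a double bond, C3-C9 rises to a double bond, and C9-N8 drops to a single bond. The product carries no formal charges and has a five-membered ring of three carbons and two nitrogens. In that ring C2 stands between N4 and N8, and N8 has three bonds to carbon.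
Barriers are told in electronic energy, at B3LYP-D3(BJ)/def2-SVP; each barrier stands above the reactant at its lowest located minimum; nothing was optimised in a solvent model: the gas-phase geometries are kept, and the energy in such a model is computed on them as they are. This step has a barrier of 2.3 kcal/mol in the gas phase and one of 3.2 kcal/mol in a conductor-like polarizable continuum model of acetonitrile; the shift with the change of medium is +0.9 kcal/mol. Among the steps counted for the class, 64 in all, the shifts centre on a median of +0.9 kcal/mol, with eight of ten inside +0.4 kcal/mol to +1.3 kcal/mol; this step is one of the counted; it lies within that span. Should a further step of the class come up, the barrier in the conductor-like model of acetonitrile is estimated as the one in the gas phase plus 0.9 kcal/mol; the margin that goes with the estimate is 0.5 kcal/mol, the farthest that the span runs from its median; the margin is on the shift alone, not on how true the continuum model is; more than half of the median shift is margin here (0.5 kcal/mol of 0.9 kcal/mol): the direction carries to a further step, the size much less so. For the step at hand, 2.3 kcal/mol plus 0.9 kcal/mol gives 3.2 kcal/mol, the very value computed in the conductor-like model of acetonitrile, to the tenth; without the 0.9 kcal/mol of the rule the gap is 0.9 kcal/mol.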